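`c1ccc([C:9]#[N+:8][N-:1][C:7](C2CC2)=[CH2:3])cc1`

A phenyl group sits on C9, a cyclopropyl group sits on C7, and C3 is a terminal methylene carbon in the step drawn as `c1ccc([C:9]#[N+:8][N-:1][C:7](C2CC2)=[CH2:3])cc1>>c1ccc([C:9]2=[N:8][N:1]=[C:7](C3CC3)[CH2:3]2)cc1`. As drawn, from left to right, this step is a 1,5-electrocyclisation of an N-vinyl nitrile imine. The reactant holds an open chain of five atoms, C9, N8, N1, C7 and C3, with the phenyl group at one end and the methylene carbon at the other. C9 is triply bonded to N8, which carries a formal positive charge. N1, next to it, carries a formal negative charge and is singly bonded to C7, and C7 is doubly bonded to C3. The product is a neutral molecule with a five-membered ring of these same atoms, two of them adjacent nitrogens. The new bond is C9-C3, which joins the two ends of the chain and closes the ring. No link between two atoms is gone: C9-N8 drops to a double bond, C7-C3 drops to a single bond, and N1-C7 rises to a double bond. Both formal charges are absent in the product. C3 stands in the ring between C7 and C9 as its one carbon without a double bond. By reaction energy is meant the difference between the reactant and the product, each at its lowest located minimum; all energies are electronic energies in the gas phase; the two levels differ in how the energy is computed, not in the structures: the geometries are those of B3LYP-D3(BJ)/def2-SVP. The reaction energy of this step is -38.6 kcal/mol at B3LYP/def2-SVP, -40.4 kcal/mol at B3LYP-D3(BJ)/def2-SVP, a shift of -1.8 kcal/mol. Over 133 counted steps of this class, the same change of level shifts the reaction energy by -1.5 kcal/mol in the median, by -2.1 kcal/mol to -0.7 kcal/mol in eight of ten; this step is among those counted and lies inside that span. Given a further step of the class, its reaction energy at B3LYP/def2-SVP less 1.5 kcal/mol stands for the one at B3LYP-D3(BJ)/def2-SVP, allowing 0.8 kcal/mol, as far as that span reaches from the median; it is the shift's spread that the margin measures: how near either level comes to the true value is another matter. On this step: -38.6 kcal/mol less 1.5 kcal/mol gives -40.1 kcal/mol; the calculation at B3LYP-D3(BJ)/def2-SVP has -40.4 kcal/mol, a gap of 0.3 kcal/mol, inside the margin. This step's reaction energy is better taken from ωB97M-V/def2-TZVP, which on the same geometries gives -51.6 kcal/mol.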